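`C[c:4]1[n:8][n:10][cH:3][n:5][n:2]1.[CH:6]#[CH:9]>>C[C@@:4]12[N:8]=[N:10][C@@H:3]([N:5]=[N:2]1)[CH:9]=[CH:6]2`

`C[c:4]1[n:8][n:10][cH:3][n:5][n:2]1.c1cncc([C:9]#[CH:6])c1>>C[C@@:4]12[N:8]=[N:10][C@@H:3]([N:5]=[N:2]1)[C:9](c1cccnc1)=[CH:6]2`

The two reactions shown share their class: either one, taken from left to right as drawn, is a Diels-Alder reaction of an azine with an alkyne.

One swap separates the two: the hydrogen on C9 in the hydrogen member is a 3-pyridyl ring in the 3-pyridyl member. Left-hand side of each: a six-membered ring of four nitrogens and two carbons, a methyl-bearing tetrazine, plus an alkyne. Going round the tetrazine, the atoms run C4, N8, N10, C3, N5, N2, with the methyl group on C4 and a hydrogen on C3. The alkyne is the triple bond C6-C9, with a hydrogen on C6. Right-hand side of each: a single bicyclic molecule, with C4 and C3 as bridgeheads joined by three two-atom bridges, N8-N10, N2-N5 and C6-C9.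

Same bond changes in both members. C4-C6 forms and C3-C9 forms. C6-C9 is a triple bond on the left and a double bond on the right. C4-N2, C4-N8, N5-C3 and N10-C3 each drop to a single bond. N2-N5 and N8-N10 each rise to a double bond. No pair of atoms bonded on the left stands unbonded on the right.

Where the changed group sits: directly on C9, an atom whose bonds change, on both sides. On the left C9 is an alkyne carbon; on the right it is a bridge alkene carbon bonded to the bridgehead C3.

Only the level changes; the reaction energies stay electronic and in the gas phase; a reaction energy is, for both members, the difference between the separate, relaxed molecules of the two sides, left-hand side subtracted from right-hand side; lower means more negative or less positive, and a lower member is named only where the two differ by more than 1.0 kcal/mol; at neither level is a structure relaxed again: reactants and products stand as optimised at B3LYP-D3(BJ)/def2-SVP. The hydrogen member has a reaction energy of -41.8 kcal/mol at B3LYP-D3(BJ)/def2-SVP, the 3-pyridyl member one of -39.6 kcal/mol; the difference comes to 2.2 kcal/mol, and the lower value belongs to the hydrogen member. The hydrogen member's reaction energy at B3LYP-D3(BJ)/def2-TZVP amounts to -37.1 kcal/mol, the 3-pyridyl member's to -34.7 kcal/mol; the difference comes to 2.4 kcal/mol, and the lower value belongs to the hydrogen member. On paper, the 3-pyridyl member's reaction forwards and the hydrogen member's backwards add up to an exchange, whose energy is the 3-pyridyl member's reaction energy less the hydrogen member's. The hydrogen member's reaction energy shifts by +4.7 kcal/mol between B3LYP-D3(BJ)/def2-SVP and B3LYP-D3(BJ)/def2-TZVP; the 3-pyridyl member's shifts by +4.9 kcal/mol: the difference goes from +2.2 kcal/mol to +2.4 kcal/mol, a change of 0.2 kcal/mol. From 84 reactions of this class 100 pairs were formed and counted: a reaction energy shifts by 4.9 kcal/mol in the median, a difference by 0.6 kcal/mol (sizes only); eight in ten differences change by 1.0 kcal/mol at most; a lower member is named at B3LYP-D3(BJ)/def2-SVP in 82 pairs; at B3LYP-D3(BJ)/def2-TZVP that member stays lower in 77, gives way in none, and the call is too close in 5; this pair was itself counted for the class. For one more pair from the class, the difference at B3LYP-D3(BJ)/def2-SVP is kept as the estimate at B3LYP-D3(BJ)/def2-TZVP, with 1.0 kcal/mol either way covering eight cases out of ten; the lower member stays the lower in 77 of 82 pairs that can be ranked; for a single reaction energy the median shift is 4.9 kcal/mol: at least twice a difference's 0.6 kcal/mol; the 1.0 kcal/mol reflects how the differences scatter, not how accurate either level is. In this pair the difference changes by 0.2 kcal/mol, within the rule's 1.0 kcal/mol; and the hydrogen member keeps the lower reaction energy from B3LYP-D3(BJ)/def2-SVP to B3LYP-D3(BJ)/def2-TZVP.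

How often such an estimate holds was counted on some computed cases of the class; for further cases it may hold less often.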